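`N#Cc1cccc([C@H:10]2[CH:7]=[CH:8][CH2:5][CH:6]=[CH:1]2)c1`

Before trusting any barrier, ask what the drawing alone can settle. In the reactant, C10 carries H10 and a benzene ring whose cyano group stands meta to the link. C5 carries H5 and a second hydrogen. Between C10 and C5 lie C7 and C8 on one side, C1 and C6 on the other, and the ring's two double bonds are C7-C8 and C6-C1.

The step as drawn is `N#Cc1cccc([C@H:10]2[CH:7]=[CH:8][CH2:5][CH:6]=[CH:1]2)c1>>N#Cc1cccc(-[c:10]2[cH:7][cH:8][cH:5][cH:6][cH:1]2)c1.[H][H]`. As drawn, from left to right, this step is a loss of dihydrogen from a cyclohexa-1,4-diene to an arene. Read from left to right, two bonds to hydrogen have to break, H10-C10 and C5-H5, and H10-H5 forms. The ring left behind is a second benzene ring. The saddle point and the minima on both sides were optimised at B3LYP-D3(BJ)/def2-SVP, and every other level here is a single point on those geometries.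

What has to be known, then? How high is the barrier, how much of that number depends on the level, and what reaction energy stands beside it? A number needs its terms: unless something else is named, an energy here is an electronic energy at B3LYP-D3(BJ)/def2-SVP in the gas phase, and a barrier is counted from the reactant at its lowest located minimum.

Start with how far each other level stands from the level of the geometry. Begin with a change of basis set alone: set against B3LYP-D3(BJ)/def2-SVP, B3LYP-D3(BJ)/6-31G(d)//B3LYP-D3(BJ)/def2-SVP raises the barrier, counted from the reactant at its lowest located minimum, by 2.5 kcal/mol, both in electronic energy in the gas phase. Now a change of functional and basis set at once: set against B3LYP-D3(BJ)/def2-SVP, M06-2X/6-31G(d)//B3LYP-D3(BJ)/def2-SVP raises the barrier, counted from the reactant at its lowest located minimum, by 5.0 kcal/mol, both in electronic energy in the gas phase. Next, that same functional on another basis set: set against B3LYP-D3(BJ)/def2-SVP, M06-2X/def2-TZVP//B3LYP-D3(BJ)/def2-SVP raises the barrier, counted from the reactant at its lowest located minimum, by 3.8 kcal/mol, both in electronic energy in the gas phase. Then a change of functional alone: set against B3LYP-D3(BJ)/def2-SVP, PBE0-D3(BJ)/def2-SVP//B3LYP-D3(BJ)/def2-SVP moves the barrier, counted from the reactant at its lowest located minimum, by 0.2 kcal/mol, which counts as about the same, both in electronic energy in the gas phase. Once more with the basis set kept, a different functional: set against B3LYP-D3(BJ)/def2-SVP, ωB97X-D/def2-SVP//B3LYP-D3(BJ)/def2-SVP raises the barrier, counted from the reactant at its lowest located minimum, by 4.9 kcal/mol, both in electronic energy in the gas phase.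

What, then, are the barriers themselves, level by level? With the saddle point and the minima on both sides kept as optimised at B3LYP-D3(BJ)/def2-SVP, the barrier in electronic energy above the reactant at its lowest located minimum in the gas phase comes to 45.6 kcal/mol at B3LYP-D3(BJ)/def2-SVP, 48.0 kcal/mol at B3LYP-D3(BJ)/6-31G(d), 50.5 kcal/mol at M06-2X/6-31G(d), 49.3 kcal/mol at M06-2X/def2-TZVP, 45.3 kcal/mol at PBE0-D3(BJ)/def2-SVP and 50.5 kcal/mol at ωB97X-D/def2-SVP.

One question remains: how do the two sides compare once `N#Cc1cccc(-c2ccccc2)c1` and `[H][H]` stand apart from each other? The calculation gives a -4.9 kcal/mol reaction energy in electronic energy between the separate, relaxed molecules of the two sides at B3LYP-D3(BJ)/def2-SVP in the gas phase. In the same order as before, next comes a -5.7 kcal/mol reaction energy in electronic energy between the separate, relaxed molecules of the two sides at B3LYP-D3(BJ)/6-31G(d)//B3LYP-D3(BJ)/def2-SVP in the gas phase. Then stands a -2.1 kcal/mol reaction energy in electronic energy between the separate, relaxed molecules of the two sides at M06-2X/6-31G(d)//B3LYP-D3(BJ)/def2-SVP in the gas phase, and beside it a -3.4 kcal/mol reaction energy in electronic energy between the separate, relaxed molecules of the two sides at M06-2X/def2-TZVP//B3LYP-D3(BJ)/def2-SVP in the gas phase. The sequence closes with a -0.3 kcal/mol reaction energy in electronic energy between the separate, relaxed molecules of the two sides at PBE0-D3(BJ)/def2-SVP//B3LYP-D3(BJ)/def2-SVP in the gas phase and a 0.4 kcal/mol reaction energy in electronic energy between the separate, relaxed molecules of the two sides at ωB97X-D/def2-SVP//B3LYP-D3(BJ)/def2-SVP in the gas phase.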